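`c1c(C(O)=O)ccc2[n:3](C3[CH2:4]CCCC3)[c:6](-[c:1]3[cH:5]cc(OCc4c(-c5ccc(Cl)cc5)ccc(C(N)=O)c4)c[c:8]3F)[n:7]c12`, compound P, opens at a primary amide on a benzene ring. That ring also carries a chlorophenyl group opposite the amide and, beside the chlorophenyl group, a methylene linked through an ether oxygen to a further benzene ring. C1 of this last ring is bonded to C6, the carbon between both nitrogens of a benzimidazole, and the fused benzene part of that benzimidazole ends in a carboxylic acid. The bond C1-C6 is the axis. The step, each time, is the passage of two joined aromatic rings through a common plane. Of the four atoms beside the axis of compound P, N3 bears a branched alkyl carbon, N7 is bare, C8 bears a fluorine and C5 bears a hydrogen. The origin of both geometries and energies is OrbMol v2, which is a neural network potential.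

`n1c(c2c(OCCN(c3c[cH:13][c:10]([c:15](F)c3)-[c:16]3[c:14](F)ccc[c:12]3[F:9])C2=O)nc1)N`, compound Q, opens at an amino group on a pyrimidine ring. The pyrimidine shares an edge with a lactam ring, which closes through an ethylene bridge and an ether oxygen. The lactam nitrogen carries a fluorinated benzene ring, and C10 of that ring is bonded to C16 of a fluorinated phenyl ring at the end of the chain. The axis here is C16-C10. Next to the axis of compound Q, C12 bears a fluorine, C14 bears a fluorine, C15 bears a fluorine and C13 bears a hydrogen.

`c1([cH:18][c:22]([c:17]([F:19])cc1)-[c:21]1[n:20]cc(c[c:23]1F)F)-c1cnnc(c1)-c1c(cc(cc1)F)F`, compound R, opens at a fluorinated phenyl ring attached to a pyridazine ring. The pyridazine in turn carries a fluorinated benzene ring, and C22 of that ring is bonded to C21 of a fluorinated pyridine ring at the end of the chain. The axis here is C22-C21. Next to the axis of compound R, C18 bears a hydrogen, C17 bears a fluorine, N20 is bare and C23 bears a fluorine. The molecules differ in more than the groups next to the axis.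

How do the barriers of these molecules rank? The potential mimics ωB97M-V/def2-TZVPD. The passage pairs the ring edges as follows. At the transition state N3 of compound P faces C5 and N7 faces C8, and on the edge where N3 of compound P faces C5, the closest contact at the transition state is H4···H5 at 1.86 Å. The angle between the two ring planes of compound P moves from about 85° through 2° in the transition state to about 75°. Going through the plane brings C12 of compound Q past C13 and C14 past C15, and on the edge where C12 of compound Q faces C13, the closest contact at the saddle point is F9···H13 at 1.88 Å. In the first minimum the angle between the two ring planes of compound Q is about 60°, at the saddle point 0°, in the second minimum about 55°. In the flat form of compound R C17 lines up with N20, and C18 with C23, and where C17 of compound R passes N20, the nearest approach is F19···N20 at 2.59 Å. The twist of one ring against the other of compound R is about 50° in the first minimum, 1° in the transition structure and about 55° in the second minimum. Barriers count from the first minimum, as gas-phase electronic energy.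

The paths climb to a saddle point 9.8 kcal/mol above the start for compound P and to a barrier of 15.5 kcal/mol for compound Q. The remaining path gives a barrier of 4.8 kcal/mol for compound R. One starting conformer of each molecule was followed. End minus start of compound P is 0.7 kcal/mol, too little to call one the lower, and the end minus the start of compound Q comes to 0.4 kcal/mol, and the two count as level. Each molecule has a single located transition state here, and others may exist. End minus start of compound R is 0.2 kcal/mol, too little to call one the lower. Ranked by rising barrier: compound R, compound P, compound Q.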